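`CC(=O)O[C:6]1=[CH:4][C@@H:1](C)[N:8]=[N:3][CH2:5]1`

An acetoxy group sits on C6 and a methyl group on C1 in the reaction as drawn: `CC(=O)O[C:6]1=[CH:4][C@@H:1](C)[N:8]=[N:3][CH2:5]1>>CC(=O)O[C:6](/[CH:4]=[CH:1]\C)=[CH2:5].[N:8]#[N:3]`. The step drawn here, read from left to right, is a retro-Diels-Alder loss of dinitrogen from a 3,6-dihydropyridazine to a diene. The starting material is `CC(=O)O[C:6]1=[CH:4][C@@H:1](C)[N:8]=[N:3][CH2:5]1`, a six-membered ring of four carbons and two nitrogens. Going round the ring from the carbon that carries the acetoxy group, C6 is double-bonded to C4, and C4 bears one hydrogen and is joined to C1. C1 bears the methyl group and one hydrogen and is joined to N8. N8 is double-bonded to N3, and N3 is joined to C5, a methylene carbon that is bonded in turn to C6. The two nitrogens sit side by side in the ring, each held to a carbon by a single bond: N8 to C1 and N3 to C5. C1 is a stereocentre as drawn. The acetoxy group is attached to C6 through its oxygen, and it stands unchanged on both sides of the arrow, as does the methyl group on C1.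

Two bonds break, C1-N8 and C5-N3, and the two nitrogens leave the ring as one molecule, `[N:8]#[N:3]`, in which N3-N8 rises to a triple bond. Among the carbons, three bonds change order: C1-C4 rises to a double bond, C6-C5 rises to a double bond, and C4-C6 drops to a single bond. The carbon product is the open-chain diene `[CH2:5]=[C:6](/[CH:4]=[CH:1]\C)OC(C)=O`: C1, a stereocentre in the ring, now bears the methyl group and one hydrogen on a double bond, and C5 is a methylene end.

Counted from the reactant at its lowest located minimum: electronic energies, gas phase, geometries from B3LYP-D3(BJ)/def2-SVP throughout. At B3LYP/def2-SVP this step's barrier is 13.9 kcal/mol, at B3LYP-D3(BJ)/def2-SVP 13.4 kcal/mol: a move by -0.5 kcal/mol. The 326 steps of its class computed alike show -0.2 kcal/mol in the median for that change, eight of ten between -0.8 kcal/mol and +0.4 kcal/mol: this step lies inside that span. Between B3LYP/def2-SVP and B3LYP-D3(BJ)/def2-SVP the class's median move is small, -0.2 kcal/mol: on a next step of this class computed alike it is the allowance that counts: 0.6 kcal/mol around the barrier at B3LYP/def2-SVP with the median added, as in eight of ten or more of these steps. For this step too the sum came within the allowance: 13.7 kcal/mol, 0.3 kcal/mol from its barrier at B3LYP-D3(BJ)/def2-SVP.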